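Question: what does "the barrier" of the step `CCC[C:2](=[CH2:6])[CH2:4][S@@:1](C)=[O:3]>>CCC[C:2]([CH2:6][O:3][S:1]C)=[CH2:4]` amount to, when one saddle point can be quoted as several numbers?

Five reacting atoms form the ring in which the bonds change: S1, O3, C6, C2 and C4. In the reactant, S1 is bonded to C4, to O3 and to a methyl group. C4 is joined to C2, and C2 carries the propyl chain and the double bond to the terminal methylene carbon C6. Around the ring, C6-O3 forms and C4-S1 breaks. C2-C4 rises to a double bond, C6-C2 drops to a single bond, and S1-O3 drops to a single bond. The product therefore has a chain running from C2 through C6 and O3 to S1, which keeps its methyl group, and C4 is now the terminal methylene carbon.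

As drawn, from left to right, this step is a [2,3]-sigmatropic rearrangement of an allylic sulfoxide or selenoxide (the Mislow-Evans type).

Three things are open. How high does the saddle point lie above the reactant? How far does that height move when the structures stay as they are and only the method for the energy is exchanged? And where, relative to the reactant, does the step end?

A barrier is a difference between two energies, so its terms come before its value. Here, energies are given in electronic energy at ωB97M-V/def2-TZVP//B3LYP-D3(BJ)/def2-SVP in the gas phase, unless something else is named, and a barrier is counted from the reactant at its lowest located minimum. For this step, the calculation arrives at a 28.4 kcal/mol barrier in electronic energy above the reactant at its lowest located minimum at ωB97M-V/def2-TZVP//B3LYP-D3(BJ)/def2-SVP in the gas phase.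

That value is one entry in a row of values for the same saddle point. The next task is to place the methods side by side on unchanged structures. With the saddle point and the minima on both sides kept as optimised at B3LYP-D3(BJ)/def2-SVP, the barrier in electronic energy above the reactant at its lowest located minimum in the gas phase comes to 13.9 kcal/mol at B3LYP-D3(BJ)/def2-SVP, 17.7 kcal/mol at B3LYP/6-31G(d), 26.0 kcal/mol at PBE0-D3(BJ)/def2-TZVP, 20.8 kcal/mol at ωB97X-D/def2-SVP and 28.4 kcal/mol at ωB97M-V/def2-TZVP.

Each method can also be read as a shift from the level that supplied the geometries. Taking them in turn, set against B3LYP-D3(BJ)/def2-SVP, B3LYP/6-31G(d)//B3LYP-D3(BJ)/def2-SVP raises the barrier, counted from the reactant at its lowest located minimum, by 3.8 kcal/mol, both in electronic energy in the gas phase. Next, set against B3LYP-D3(BJ)/def2-SVP, ωB97X-D/def2-SVP//B3LYP-D3(BJ)/def2-SVP raises the barrier, counted from the reactant at its lowest located minimum, by 6.9 kcal/mol, both in electronic energy in the gas phase. The third comparison runs the same way: set against B3LYP-D3(BJ)/def2-SVP, PBE0-D3(BJ)/def2-TZVP//B3LYP-D3(BJ)/def2-SVP raises the barrier, counted from the reactant at its lowest located minimum, by 12.1 kcal/mol, both in electronic energy in the gas phase.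

There remains the end of the path, at the product `C=C(CCC)COSC`. The step ends with a 1.4 kcal/mol reaction energy in electronic energy between the minima at the two ends of the path at ωB97M-V/def2-TZVP//B3LYP-D3(BJ)/def2-SVP in the gas phase. The step shows a -10.1 kcal/mol reaction energy in electronic energy between the minima at the two ends of the path at B3LYP-D3(BJ)/def2-SVP in the gas phase.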